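In the case discussed here, `CC[C-:1]([N+:3](C)=[CH2:8])/[CH:6]=[C:10](/C)[CH3:9]>>CC/[C:1]([N:3](C)[CH3:8])=[CH:6]/[C:10](C)=[CH2:9]`, the reactant carries a formal positive charge on N3 and a formal negative charge on C1. N3 bears a methyl group and is double-bonded to the methylene carbon C8. C1 bears an ethyl group and is joined through C6 to C10, and C10 carries two methyl groups, one of which contains C9. H9 stands on C9 in the reactant and on C8 in the product, so H9-C8 forms and H9-C9 breaks. In the drawn product, C9-C10 rises to a double bond, C6-C1 rises to a double bond, C10-C6 drops to a single bond and N3-C8 drops to a single bond. As drawn, from left to right, this step is a [1,6] shift of hydrogen from a methyl group, cis to the dipole on the far carbon of the vinyl group, to the methylene end of a vinyl azomethine ylide, giving an N-methyl-1-aminodiene.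

The saddle point and the minima on both sides were optimised at B3LYP-D3(BJ)/def2-SVP, and every other level discussed here is a single point on those geometries. How high is the barrier at each level? And what separates the reactant from the product at each level?

Unless something else is named, an energy here is an electronic energy at B3LYP-D3(BJ)/def2-SVP in the gas phase and a barrier is counted from the reactant at its lowest located minimum. The calculation assigns the step a barrier of 5.7 kcal/mol above the reactant at its lowest located minimum, in electronic energy at B3LYP-D3(BJ)/def2-SVP in the gas phase. The next single point returns a barrier of 6.2 kcal/mol above the reactant at its lowest located minimum, in electronic energy at B3LYP/6-31G(d)//B3LYP-D3(BJ)/def2-SVP in the gas phase. A further single point brings a barrier of 7.0 kcal/mol above the reactant at its lowest located minimum, in electronic energy at M06-2X/6-31G(d)//B3LYP-D3(BJ)/def2-SVP in the gas phase. A change of basis set then gives a barrier of 9.0 kcal/mol above the reactant at its lowest located minimum, in electronic energy at M06-2X/def2-TZVP//B3LYP-D3(BJ)/def2-SVP in the gas phase. The final pair of levels opens with a barrier of 4.0 kcal/mol above the reactant at its lowest located minimum, in electronic energy at PBE0-D3(BJ)/def2-SVP//B3LYP-D3(BJ)/def2-SVP in the gas phase. It closes with a barrier of 5.8 kcal/mol above the reactant at its lowest located minimum, in electronic energy at PBE0-D3(BJ)/def2-TZVP//B3LYP-D3(BJ)/def2-SVP in the gas phase.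

Now the product. The geometry's own level assigns the step a reaction energy of -20.5 kcal/mol between the reactant and the product, each at its lowest located minimum, in electronic energy at B3LYP-D3(BJ)/def2-SVP in the gas phase. The first single point yields a reaction energy of -21.5 kcal/mol between the reactant and the product, each at its lowest located minimum, in electronic energy at B3LYP/6-31G(d)//B3LYP-D3(BJ)/def2-SVP in the gas phase. Next comes a reaction energy of -24.7 kcal/mol between the reactant and the product, each at its lowest located minimum, in electronic energy at M06-2X/6-31G(d)//B3LYP-D3(BJ)/def2-SVP in the gas phase. Its companion level gives a reaction energy of -23.1 kcal/mol between the reactant and the product, each at its lowest located minimum, in electronic energy at M06-2X/def2-TZVP//B3LYP-D3(BJ)/def2-SVP in the gas phase. The final pair opens with a reaction energy of -20.3 kcal/mol between the reactant and the product, each at its lowest located minimum, in electronic energy at PBE0-D3(BJ)/def2-SVP//B3LYP-D3(BJ)/def2-SVP in the gas phase. It closes with a reaction energy of -19.8 kcal/mol between the reactant and the product, each at its lowest located minimum, in electronic energy at PBE0-D3(BJ)/def2-TZVP//B3LYP-D3(BJ)/def2-SVP in the gas phase.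

Each barrier can now be set beside the one at the geometry's own level. For the first single point, from B3LYP-D3(BJ)/def2-SVP to B3LYP/6-31G(d)//B3LYP-D3(BJ)/def2-SVP the barrier, counted from the reactant at its lowest located minimum, moves by 0.5 kcal/mol: the two values count as about the same; both barriers are in electronic energy in the gas phase. For the next, from B3LYP-D3(BJ)/def2-SVP to M06-2X/6-31G(d)//B3LYP-D3(BJ)/def2-SVP the barrier, counted from the reactant at its lowest located minimum, rises by 1.3 kcal/mol; both barriers are in electronic energy in the gas phase. With the change of basis set, from B3LYP-D3(BJ)/def2-SVP to M06-2X/def2-TZVP//B3LYP-D3(BJ)/def2-SVP the barrier, counted from the reactant at its lowest located minimum, rises by 3.3 kcal/mol; both barriers are in electronic energy in the gas phase. In the final pair, from B3LYP-D3(BJ)/def2-SVP to PBE0-D3(BJ)/def2-SVP//B3LYP-D3(BJ)/def2-SVP the barrier, counted from the reactant at its lowest located minimum, falls by 1.7 kcal/mol; both barriers are in electronic energy in the gas phase. For its second member, from B3LYP-D3(BJ)/def2-SVP to PBE0-D3(BJ)/def2-TZVP//B3LYP-D3(BJ)/def2-SVP the barrier, counted from the reactant at its lowest located minimum, moves by 0.1 kcal/mol: the two values count as about the same; both barriers are in electronic energy in the gas phase.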